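Question: what barrier and what reaction energy does each level of theory assign to the step `COC[C@@H:8]1[C:2](=O)[CH:3]=[C:5]1OC>>COC/[CH:8]=[C:5](\OC)[CH:3]=[C:2]=O`, and how large is the shift of each barrier against the level of the geometry?

The four-membered ring of the reactant holds C8, C2, C3 and C5. C2 is the carbonyl carbon, joined to C3 and to C8. C8 carries one hydrogen and the methoxymethyl group. C5 carries a methoxy group and is joined to C8, and C3, with its one hydrogen, lies between C2 and C5. The methoxy group therefore stands on one end of the C3-C5 double bond, and the methoxymethyl group stands on the ring atom next to the carbonyl carbon.

Comparing the two sides, C2-C8 breaks and the ring opens. C3-C5 drops to a single bond, C2-C3 rises to a double bond, and C5-C8 rises to a double bond. The open chain ends at C2 with its oxygen, and the methoxy group stays on C5.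

As drawn, from left to right, this step is an electrocyclic ring opening of a cyclobutenone to a vinylketene.

The saddle point and the minima on both sides were optimised at B3LYP-D3(BJ)/def2-SVP in the gas phase, and every other level here is a single point on those geometries. Three things stay open. What barrier does each level give? What reaction energy does each level give? How large is each shift against the level of the geometry?

Energies are given in electronic energy at B3LYP-D3(BJ)/def2-SVP in the gas phase, unless something else is named, and a barrier is counted from the reactant at its lowest located minimum. The calculation starts from a 24.2 kcal/mol barrier in electronic energy above the reactant at its lowest located minimum at B3LYP-D3(BJ)/def2-SVP in the gas phase. Five further levels come next. Two of them share a functional and differ in basis set, and the first of this pair assigns the step a 25.8 kcal/mol barrier in electronic energy above the reactant at its lowest located minimum at M06-2X/6-311+G(d,p)//B3LYP-D3(BJ)/def2-SVP in the gas phase. The second of the pair assigns it a 25.4 kcal/mol barrier in electronic energy above the reactant at its lowest located minimum at M06-2X/def2-TZVP//B3LYP-D3(BJ)/def2-SVP in the gas phase. One level stands alone with its functional, and there the step has a 26.4 kcal/mol barrier in electronic energy above the reactant at its lowest located minimum at ωB97M-V/def2-TZVP//B3LYP-D3(BJ)/def2-SVP in the gas phase. The final pair again shares a functional. Its first level gives a 29.2 kcal/mol barrier in electronic energy above the reactant at its lowest located minimum at ωB97X-D/def2-SVP//B3LYP-D3(BJ)/def2-SVP in the gas phase. Its second level gives a 27.4 kcal/mol barrier in electronic energy above the reactant at its lowest located minimum at ωB97X-D/def2-TZVP//B3LYP-D3(BJ)/def2-SVP in the gas phase.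

Now the reaction energies of the step as drawn, in the same order. The reference value is a reaction energy of 4.7 kcal/mol in electronic energy between the separate, relaxed molecules of the two sides at B3LYP-D3(BJ)/def2-SVP in the gas phase. The first pair opens with a reaction energy of 4.7 kcal/mol in electronic energy between the separate, relaxed molecules of the two sides at M06-2X/6-311+G(d,p)//B3LYP-D3(BJ)/def2-SVP in the gas phase. Its second level gives a reaction energy of 4.0 kcal/mol in electronic energy between the separate, relaxed molecules of the two sides at M06-2X/def2-TZVP//B3LYP-D3(BJ)/def2-SVP in the gas phase. The level that stands alone gives a reaction energy of 6.4 kcal/mol in electronic energy between the separate, relaxed molecules of the two sides at ωB97M-V/def2-TZVP//B3LYP-D3(BJ)/def2-SVP in the gas phase. The final pair opens with a reaction energy of 9.6 kcal/mol in electronic energy between the separate, relaxed molecules of the two sides at ωB97X-D/def2-SVP//B3LYP-D3(BJ)/def2-SVP in the gas phase. Its second level gives a reaction energy of 7.7 kcal/mol in electronic energy between the separate, relaxed molecules of the two sides at ωB97X-D/def2-TZVP//B3LYP-D3(BJ)/def2-SVP in the gas phase.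

That leaves the shifts of the barrier, level by level and in the same order. Taking the first pair, going from B3LYP-D3(BJ)/def2-SVP to M06-2X/6-311+G(d,p)//B3LYP-D3(BJ)/def2-SVP, in electronic energy in the gas phase, raises the barrier, counted from the reactant at its lowest located minimum, by 1.6 kcal/mol. For its second level, going from B3LYP-D3(BJ)/def2-SVP to M06-2X/def2-TZVP//B3LYP-D3(BJ)/def2-SVP, in electronic energy in the gas phase, raises the barrier, counted from the reactant at its lowest located minimum, by 1.3 kcal/mol. For the level that stands alone, going from B3LYP-D3(BJ)/def2-SVP to ωB97M-V/def2-TZVP//B3LYP-D3(BJ)/def2-SVP, in electronic energy in the gas phase, raises the barrier, counted from the reactant at its lowest located minimum, by 2.3 kcal/mol. In the final pair, going from B3LYP-D3(BJ)/def2-SVP to ωB97X-D/def2-SVP//B3LYP-D3(BJ)/def2-SVP, in electronic energy in the gas phase, raises the barrier, counted from the reactant at its lowest located minimum, by 5.0 kcal/mol. Closing the list, going from B3LYP-D3(BJ)/def2-SVP to ωB97X-D/def2-TZVP//B3LYP-D3(BJ)/def2-SVP, in electronic energy in the gas phase, raises the barrier, counted from the reactant at its lowest located minimum, by 3.2 kcal/mol.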